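In `O=[C:4]1[CH2:1][C@:6](c2ccccc2F)(C(F)(F)F)[O:3]1>>O=[C:4]=[O:3].Fc1ccccc1[C:6](C(F)(F)F)=[CH2:1]`, the bonds C1-C4 and C6-O3 have to break, while C1-C6 and O3-C4, single bonds between atoms already joined, each rise to a double bond. The step drawn here, read from left to right, is a loss of carbon dioxide from a beta-lactone ([2+2] cycloreversion to an alkene). The reactant, `O=[C:4]1[CH2:1][C@:6](c2ccccc2F)(C(F)(F)F)[O:3]1`, holds a four-membered ring whose atoms run C4, C1, C6, O3 and back to C4. C4 is the carbonyl carbon of the lactone: it bears an unlabelled oxygen outside the ring through a double bond, and single bonds to O3 and C1. C1 is a methylene carbon, with two hydrogens, set between C4 and C6. O3 is the ring oxygen, joined to C4 and C6. C6 bears no hydrogen. Besides C1 and O3 it carries a trifluoromethyl group and a phenyl ring with a fluorine on the carbon next to the point of attachment. These four different substituents make C6 the one stereocentre of the reactant, drawn with a defined configuration, and the alkene has none. The four bonds of the ring are the four bonds that change. The phenyl ring, its fluorine and the trifluoromethyl group stand outside the ring of the lactone, and their bonds are drawn the same on both sides of the arrow. The step gives two molecules from one. In `O=[C:4]=[O:3]`, C4 bears its two oxygens and nothing else. In the alkene `[CH2:1]=[C:6](c1ccccc1F)C(F)(F)F`, C1 is a terminal methylene end, and C6 bears the fluorinated phenyl ring and the trifluoromethyl group beside its double bond to C1. Barriers from the reactant at its lowest located minimum, in electronic energy, in the gas phase, on geometries optimised at B3LYP-D3(BJ)/def2-SVP. This step's barrier is 38.8 kcal/mol at B3LYP-D3(BJ)/def2-SVP and 36.3 kcal/mol at B3LYP-D3(BJ)/def2-TZVP: it moves by -2.5 kcal/mol. Eight of ten of the 166 steps of its class computed alike show a move between -3.9 kcal/mol and -2.3 kcal/mol, with a median of -3.1 kcal/mol: this step lies inside that span. Add the class's median to a barrier at B3LYP-D3(BJ)/def2-SVP: in eight of ten or more of these steps the sum lay within 0.8 kcal/mol of the barrier at B3LYP-D3(BJ)/def2-TZVP; on a next step of the class allow for as much. On this step itself 38.8 kcal/mol with the median added gives 35.7 kcal/mol, 0.6 kcal/mol from the 36.3 kcal/mol at B3LYP-D3(BJ)/def2-TZVP: within that allowance. With the geometries unchanged, a better level, ωB97M-V/def2-TZVP, gives this step a barrier of 47.3 kcal/mol.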